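`[CH2:1]=[O+:8][O-:5].COC(=O)[C:9](F)=[CH2:7]>>COC(=O)[C@@:9]1(F)[O:5][O:8][CH2:1][CH2:7]1`

`[CH2:1]=[O+:8][O-:5].COC(=O)[C:9](Cl)=[CH2:7]>>COC(=O)[C@:9]1(Cl)[O:5][O:8][CH2:1][CH2:7]1`

The two reactions shown share their class: either one, taken from left to right as drawn, is a 1,3-dipolar cycloaddition of a carbonyl oxide to an alkene.

The fluoro member and the chloro member start from the same carbonyl oxide: C1 is its methylene carbon, O8 its middle atom with the formal positive charge, and O5 its terminal oxygen with the formal negative charge. Its partner on the left-hand side is, in each member, an alkene with a methylene end, C7, and a second carbon, C9, that bears a methyl ester group and a halogen. The right-hand side of each member is one molecule without formal charges, a five-membered ring with two neighbouring oxygen atoms. Around this ring, C9 is joined to O5, O5 to O8, O8 to C1, C1 to C7 and C7 to C9. The new bonds are C1-C7 and O5-C9. C1-O8 drops to a single bond, and C7-C9 drops to a single bond. The one group changed is the halogen on C9: fluorine in the fluoro member, chlorine in the chloro member. On each side it sits directly on C9, an atom whose bonds change.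

One definition serves both members: right-hand side less left-hand side, taken between the separate, relaxed molecules of the two sides; a difference of 1.0 kcal/mol or less is too close to call; above that, the lower reaction energy is the more negative or less positive one; only the kind of energy changes; level and medium stay B3LYP-D3(BJ)/def2-SVP and the gas phase; the four numbers rest on the structures optimised at B3LYP-D3(BJ)/def2-SVP, on which the harmonic frequencies are computed at the same level; each free energy is that of ideal gases at 1 atm and 298.15 K; a product that is one molecule has less free motion than the two reactants had, and only the free energy counts that loss of entropy. In electronic energy the reaction energy of the fluoro member is -71.4 kcal/mol and that of the chloro member -67.2 kcal/mol; the fluoro member's reaction energy is the lower of the two, by 4.2 kcal/mol. For the reaction energy in free energy the calculation returns -54.0 kcal/mol for the fluoro member and -50.0 kcal/mol for the chloro member: a difference of 4.0 kcal/mol, and the fluoro member lies lower. The difference, the chloro member's reaction energy less the fluoro member's, is itself a reaction energy: that of a formal exchange, the chloro member's reaction run forwards and the fluoro member's run backwards. From electronic energy to free energy, +17.4 kcal/mol is the shift of the fluoro member's reaction energy and +17.2 kcal/mol that of the chloro member's; the difference between the two changes by 0.2 kcal/mol, from +4.2 kcal/mol to +4.0 kcal/mol. The count for this class covers 196 pairs built from 175 reactions: the median shift of a reaction energy is 17.9 kcal/mol in size, the median change of a difference 0.4 kcal/mol; eight in ten differences change by 0.8 kcal/mol or less; a lower member is named in electronic energy in 136 pairs; in free energy that member stays lower in 121, gives way in none, and the call is too close in 15; that count includes this pair. On a further pair from this class, the difference in electronic energy serves as the estimate in free energy, to within 0.8 kcal/mol eight times out of ten; of the 136 ranked pairs the ranking survives in 121; for a single reaction energy the median shift is 17.9 kcal/mol, two times the difference's 0.4 kcal/mol or more; what is measured is the change of the kind of energy, not the error of the harmonic treatment. Held against that rule, this pair's difference changes by 0.2 kcal/mol, within the rule's 0.8 kcal/mol; and the fluoro member keeps the lower reaction energy from electronic energy to free energy.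

How often such an estimate holds was counted on some computed cases of the class; for further cases it may hold less often.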